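Which bonds have to be made and broken in `N#CC[C:1]#[N+:5][S-:4].CC[C:8](C1CC1)=[O:7]>>CC[C@@:8]1(C2CC2)[C:1](CC#N)=[N:5][S:4][O:7]1`, and what stands on each side of the arrow?

Two bonds have to be made, C1-C8 and S4-O7, and no bond breaks outright: C1-N5 is a triple bond on the left and a double bond on the right, while C8-O7 drops to a single bond. The step drawn here, read from left to right, is a 1,3-dipolar cycloaddition of a nitrile sulfide to a carbonyl group. This way round is one of two ways in which these two partners could add; calculation alone does not settle which way such partners take in an experiment.

On the left stand two separate molecules. The nitrile sulfide is a chain of three atoms, C1, N5 and S4, with the formal positive charge on N5 and the formal negative charge on S4. A cyanomethyl group stands on C1, the carbon end of that chain. The other molecule is a ketone with O7 as its carbonyl oxygen, and its carbonyl carbon C8 bears an ethyl group and a cyclopropyl group. On the right stands one neutral molecule with no formal charges, and it holds a five-membered ring of two carbons, one nitrogen, one sulfur and one oxygen. The ring runs C8, C1, N5, S4, O7 and back to C8. In the product C8 is a stereocentre, drawn as a single configuration.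

A single level serves throughout, B3LYP-D3(BJ)/def2-SVP in the gas phase, for geometries and harmonic frequencies too; throughout this class two molecules become one; both reaction energies are differences between the separate, relaxed molecules of the two sides, product side less reactant side; 298.15 K, every species an ideal gas at 1 atm. This step's reaction energy: -16.4 kcal/mol in electronic energy, 1.0 kcal/mol in free energy; the correction is +17.4 kcal/mol. By itself the entropy term is +15.5 kcal/mol: of two molecules' translation and rotation only one molecule's is left in the product; zero-point energy and thermal enthalpy make up the other +1.9 kcal/mol of the correction. Over all 22,021 computed steps in which two molecules become one, whatever their class, none larger than 28 non-hydrogen atoms, the corrections centre on a median of +18.1 kcal/mol, with four in five between +16.1 kcal/mol and +19.7 kcal/mol; without a class to go by, the estimate is the electronic reaction energy plus 18.1 kcal/mol, give or take 2.0 kcal/mol. The margin is too narrow for some kinds of joining, though, whose correction is only about 15 kcal/mol. The 63 steps counted for this class have their median correction at +17.1 kcal/mol, and four in five of the corrections lie between +15.7 kcal/mol and +18.1 kcal/mol; the step told here stands inside that range. The finer rule puts the reaction energy in free energy of a further step of the class at its electronic reaction energy plus 17.1 kcal/mol, margin 1.4 kcal/mol, as far as that range reaches from the median; the margins told here describe the correction's spread, not the reaction energy's accuracy. The coarser rule, worked on this step, gives 1.7 kcal/mol where the calculation has 1.0 kcal/mol: 0.7 kcal/mol apart, inside the coarser rule's margin of 2.0 kcal/mol. With the class's median instead, -16.4 kcal/mol plus 17.1 kcal/mol makes 0.7 kcal/mol, 0.3 kcal/mol away from the computed 1.0 kcal/mol, inside the class's margin of 1.4 kcal/mol; here the class's rule comes nearer. B3LYP-D3(BJ)/def2-SVP puts this step's electronic reaction energy too high: on the same geometries ωB97M-V/def2-TZVP gives -27.7 kcal/mol. In free energy that makes -10.3 kcal/mol, which is downhill, not uphill.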